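We put the step on the board: `C[C:7]1(C)[C:1](=O)[O:5][C@H:2]1C(F)(F)F>>C[C:7](C)=[CH:2]C(F)(F)F.O=[C:1]=[O:5]`. As drawn, from left to right, this step is a loss of carbon dioxide from a beta-lactone ([2+2] cycloreversion to an alkene). The forecaster thought straight away of a polar transition state for this ring.

Let us read the ring atom by atom, with the drawing in front of us. Four atoms make it up: C1, O5, C2 and C7. C1 carries the carbonyl oxygen outside the ring and is joined to O5 and C7. O5 sits between C1 and C2. C2 carries one hydrogen and the trifluoromethyl group, and C7 carries two methyl groups and no hydrogen. Two ring bonds break, C7-C1 and C2-O5, and they are opposite sides of the square. C7-C2 rises to a double bond in the alkene. O5-C1 rises to a double bond in carbon dioxide.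

Now the reasoning from those groups. The forecaster argued that the two methyl groups should steady partial positive character at C7 while C7-C1 loosens, a premise that is probably mistaken, since in this kind of reaction positive character builds mainly at C2, the carbon that loses the oxygen. It reasoned that this supposed help should lower the barrier. The trifluoromethyl group should disfavour positive character at C2, and the forecaster expected C2-O5 to be somewhat more reluctant to break. The forecaster concluded that the two effects should partly offset each other, and it guessed a figure for the barrier from that balance. The forecaster pictured both ring bonds clearly stretched, with C2-O5 the longer of the two. The forecaster expected a strong pull from the forming carbon dioxide, and it judged the transition state to be central.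

We leave the forecast there and turn to the saddle point. The calculation locates a structure with a single imaginary frequency of 885i cm-1. Along the path the bonds change in one stage. What moves in that mode? Of the stretching of the two breaking bonds in the imaginary mode, C7-C1 makes up 71%. Of the stretching of the two breaking bonds in the imaginary mode, C2-O5 makes up 29%.

We take the two stretched bonds one at a time. The carbon-carbon bond comes up on the board now. It starts from a C7-C1 distance of 1.54 Å at the reactant end of the path and reaches a C7-C1 distance of 1.84 Å at the transition state. The forecast of 1.95 Å for C7-C1 was 0.11 Å too long, which counts as a hit. Across the square stands the carbon-oxygen bond. This one goes from a C2-O5 distance of 1.45 Å at the reactant end of the path to a C2-O5 distance of 2.06 Å at the transition state. The forecast of 2.05 Å for C2-O5 was 0.01 Å too short, which counts as a hit.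

Distances are one measure, and the electrons give us another. The charges are IAO charges and the bond orders are of Wiberg's kind, in the IAO basis, at B3LYP-D3(BJ)/def2-SVP. We can follow the two ring atoms that leave as carbon dioxide. For the ring oxygen we write down O5 with a charge of -0.36 e at the reactant end of the path and O5 with a charge of -0.48 e at the transition state. The carbonyl carbon beside it shows C1 with a charge of 0.52 e at the reactant end of the path and C1 with a charge of 0.59 e at the transition state.

Next we write the four bond orders in a column. The breaking pair shows C7-C1 with a bond order of 0.48 and C2-O5 with a bond order of 0.25. The other two ring bonds show C7-C2 with a bond order of 1.26 and O5-C1 with a bond order of 1.46. How far has each breaking bond come? C7-C1 has made 48% of its change in bond order, and C2-O5 has made 73% of its change in bond order. C2-O5 is further along than C7-C1 at the transition state. On average the two breaking bonds stand at 60% of their change in bond order at the transition state. That brings us to the look of the whole structure. The blind forecast that the transition state would be central does not hold: the transition state is late.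

What remains on the board is the energy of the step. What follows is free energy (harmonic, 1 M) at ωB97M-V/def2-TZVP on geometries from B3LYP-D3(BJ)/def2-SVP in the gas phase wherever nothing else is named, with each barrier counted from the reactant at its lowest located minimum. For the whole step the calculation gives a reaction energy in free energy (harmonic, 1 M) between the separate, relaxed molecules of the two sides at ωB97M-V/def2-TZVP//B3LYP-D3(BJ)/def2-SVP in the gas phase that comes to -25.0 kcal/mol. The climb is the one number still open. The calculation puts it at a 45.9 kcal/mol barrier in free energy (harmonic, 1 M) above the reactant at its lowest located minimum at ωB97M-V/def2-TZVP//B3LYP-D3(BJ)/def2-SVP in the gas phase. The blind forecast of 33.0 kcal/mol for the barrier in free energy (harmonic, 1 M) above the reactant at its lowest located minimum at ωB97M-V/def2-TZVP//B3LYP-D3(BJ)/def2-SVP in the gas phase was 12.9 kcal/mol too low.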